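Two ketone groups, one on each side of an imine carbon, carry the reacting atoms in the step `[H]/N=C(\C[C:6](=O)[CH2:3]C)[C:9](C)=[O:1]>>[H]/N=C1\C[C:6](=O)[O:1][C:9]1(C)[CH2:3]C`. The bonds that change in this step: a carbon-carbon bond forms, a carbon-oxygen bond forms, a carbon-carbon bond breaks and a carbon-oxygen double bond becomes a single bond; the members of its class, steps that start from one molecule, drawn from two public data sets and recomputed here, share this pattern. The class takes in which changing bonds share an atom and leaves out all else in a structure; in size the members go up to 10 non-hydrogen atoms. The reactant is an open chain built around that imine carbon. The imine carbon is bonded directly to C9, the carbonyl carbon of a ketone that has O1 as its oxygen and a methyl group as its remaining substituent. On its opposite side the imine carbon bears a methylene group, and this methylene group is bonded to C6, the carbonyl carbon of the second ketone. C6 also bears C3, the methylene carbon of an ethyl group. Neither C6 nor C9 bears a hydrogen, while C3 bears two. Along the chain, C6 stands three bonds from C9, C3 stands four bonds from C9, and O1 stands four bonds from C6. In this step C3-C6 breaks and C3-C9 forms, which carries the ethyl group from C6 to C9. In the same step C6-O1 forms and C9-O1 drops to a single bond. At the saddle point the reacting atoms C3, C6, O1 and C9 form a ring of four atoms. The new C6-O1 bond closes a five-membered ring in the product, a cyclic ester that contains C6, O1, C9, the imine carbon and the methylene group. C6 now bears its carbonyl oxygen and O1, and C9 bears O1, C3, the methyl group and the imine carbon. Geometries from B3LYP-D3(BJ)/def2-SVP; on them electronic energies in the gas phase, barriers from the minimum at the reactant end of the path. This step's barrier reads 74.3 kcal/mol at B3LYP/def2-SVP and 72.1 kcal/mol at B3LYP-D3(BJ)/def2-SVP, a move by -2.2 kcal/mol. The 119 steps of its class computed alike show -0.1 kcal/mol in the median for that change, eight of ten between -1.0 kcal/mol and +0.4 kcal/mol: this step lies under the lower end of that span. In the median the class hardly moves, by -0.1 kcal/mol: what matters is the allowance; the barrier at B3LYP-D3(BJ)/def2-SVP of a next step computed alike is estimated by its barrier at B3LYP/def2-SVP with the class's median added, give or take 0.9 kcal/mol: eight of ten or more of the counted steps lay inside. This step's own two misses: 2.2 kcal/mol with nothing added, 2.1 kcal/mol with the median added (74.2 kcal/mol against 72.1 kcal/mol); the second is outside the allowance. This step is itself among the 119 steps counted.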